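Follow the step `CC(C)(C)/[CH:5]=[CH:3]\[CH2:9][O:4][C:7](C(F)(F)F)=[NH:1]>>CC(C)(C)[C@@H:5]([CH:3]=[CH2:9])[NH:1][C:7](C(F)(F)F)=[O:4]` from the reactant end of its path to the product end, and state where its transition state lies, how high its barrier is and in what sequence its bonds change.

N1-C5 has to form and O4-C9 has to break. In the reactant, N1 carries one hydrogen and is doubly bonded to C7, and C7 also holds the trifluoromethyl group and the oxygen O4. O4 is joined to the methylene carbon C9, C9 is joined to C3, and C3 is doubly bonded to C5, which bears the tert-butyl group. The atoms N1, C7, O4, C9, C3 and C5 form one chain in that sequence, so the new bond joins its two ends while O4-C9 in its middle is lost. Along the chain, the drawn structures demand further changes: C7-O4 rises to a double bond, N1-C7 drops to a single bond, C9-C3 rises to a double bond and C3-C5 drops to a single bond. In the product, C5 is a stereocentre that holds N1, the tert-butyl group and a vinyl group made of C3 and C9.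

As drawn, from left to right, this step is a [3,3]-sigmatropic rearrangement of an allylic imidate to an amide (the Overman type).

In the calculation the reacting atoms form a ring of six atoms at the transition state, in the shape of a chair.

The terms for the path come next. Read every energy as electronic energy at B3LYP-D3(BJ)/def2-SVP in the gas phase unless the sentence names something else, and every barrier as measured from the minimum at the reactant end of the path. Bond orders are Wiberg bond orders in the IAO basis and charges are IAO charges.

The bonds to watch along the path are N1-C5 and O4-C9. The point at 4% of the stretch of the path in which the bonds change has an electronic energy at B3LYP-D3(BJ)/def2-SVP in the gas phase of 21.1 kcal/mol above the minimum at the reactant end of the path, with 2.56 Å for N1-C5 (bond order 0.04), 1.55 Å for O4-C9 (0.80).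

Where on the path does the transition state lie? The transition state lies at 41% of the stretch of the path in which the bonds change.

How far have N1-C5 and O4-C9 changed there, as a pair? The two forming and breaking bonds have made 44% of their change in bond order at the transition state, on average: by that measure (under 40% early, over 60% late) it is central; where it lies on the way, in per cent of the stretch, is another measure.

How high is the saddle point? The calculation gives the climb as a 33.3 kcal/mol barrier in electronic energy above the minimum at the reactant end of the path at B3LYP-D3(BJ)/def2-SVP in the gas phase. Beside that figure stands a 38.2 kcal/mol barrier in electronic energy above the minimum at the reactant end of the path at ωB97M-V/def2-TZVP//B3LYP-D3(BJ)/def2-SVP in the gas phase.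

Which of the two bonds has come further at that saddle point? At the transition state, N1-C5 is less advanced than O4-C9.

Do N1-C5 and O4-C9 change together or one after the other? Along the path O4-C9 changes before N1-C5. Along the path the bonds change in one stage.

At what place in the stretch is each bond half changed? O4-C9 is half changed at 33% of the stretch of the path in which the bonds change, and N1-C5 is half changed at 58% of that stretch.

The path goes on, and N1-C5 and O4-C9 are again the bonds to look at. The point at 49% of the stretch of the path in which the bonds change has an electronic energy at B3LYP-D3(BJ)/def2-SVP in the gas phase of 32.4 kcal/mol above the minimum at the reactant end of the path, with 2.19 Å for N1-C5 (bond order 0.37), 2.09 Å for O4-C9 (0.25).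

From the point at 49% of that stretch the energy has 54.0 kcal/mol yet to fall to the minimum at the product end of the path. The step has a reaction energy in electronic energy between the minima at the two ends of the path at B3LYP-D3(BJ)/def2-SVP in the gas phase that comes to -21.6 kcal/mol.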